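The reactant is an allyl aryl ether whose benzene ring also carries a difluoromethyl group, meta to the ether oxygen; the product is a cyclohexadienone with the allyl group on the ring carbon beside the carbonyl group. The labelled reaction is `FC(F)[c:7]1[cH:6][cH:3][cH:11][c:8]([O:9][CH2:13][CH:1]=[CH2:4])[cH:12]1>>FC(F)[C:7]1=[CH:12][C:8](=[O:9])[C@H:11]([CH2:4][CH:1]=[CH2:13])[CH:3]=[CH:6]1`. One bond forms, C11-C4, and one bond breaks, O9-C13, through a chair-shaped transition state.

Atom by atom, the IAO charge, at B3LYP-D3(BJ)/def2-SVP, in e at the reactant end of the path, then at the transition state, then at the product end: C11 -0.17, -0.15, -0.16; C8 0.21, 0.27, 0.35; O9 -0.33, -0.44, -0.41; C13 -0.04, -0.15, -0.28; C1 -0.14, -0.16, -0.11; C4 -0.28, -0.20, -0.22; C3 -0.13, -0.13, -0.10; C6 -0.16, -0.15, -0.16; C7 -0.03, -0.02, 0.00; C12 -0.20, -0.18, -0.18. O9 is the ether oxygen, which ends as the carbonyl oxygen, and C13 is the allyl methylene carbon bonded to it in the reactant; among the labelled atoms O9 and C13 have become more negative on the way to the transition state, by 0.11 e and 0.11 e, more than any other. About half of the shift in charge on the labelled atoms is done by the transition state.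

Again reactant end, transition state, product end of the path: the Wiberg orders (IAO basis, at B3LYP-D3(BJ)/def2-SVP) of the bonds that change: C11-C4 0.00, 0.37, 0.94; O9-C13 0.94, 0.29, 0.01; C8-O9 1.07, 1.45, 1.80; C13-C1 1.02, 1.52, 1.96; C11-C8 1.34, 1.18, 0.96; C1-C4 1.97, 1.42, 1.04; C11-C3 1.47, 1.25, 1.03; C8-C12 1.37, 1.18, 1.07; C3-C6 1.41, 1.59, 1.82; C6-C7 1.42, 1.24, 1.11; C7-C12 1.40, 1.57, 1.71. O9-C13 is the link between the ether oxygen and the allyl chain, while C11-C4 joins the ring carbon next to the oxygen-bearing carbon to the terminal methylene carbon of the allyl group; of the bonds that form or break, O9-C13, which breaks, has come furthest at the transition state, 70% of its change in bond order, and C11-C4, which forms, least, 39%. A synchronicity of 1 would mean that the bonds that form or break (C11-C4 and O9-C13) have all gone through the same share of their change in bond order at the transition state; it is 0.72, and the bonds that only change their order are not counted in it. The Wiberg orders of an atom's own changing bonds, summed at the reactant end of the path, then at the transition state, then at the product end: O9 (O9-C13 and C8-O9): 2.01, 1.74, 1.81, with a value at the transition state that is neither its lowest nor its highest by as much as 0.10; C13 (O9-C13 and C13-C1): 1.96, 1.81, 1.97, with its lowest value at the transition state. For this migration of the allyl group from oxygen to the ring carbon, the calculation gives a barrier in electronic energy above the reactant at its lowest located minimum at ωB97M-V/def2-TZVP//B3LYP-D3(BJ)/def2-SVP in the gas phase that comes to 40.0 kcal/mol.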